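In `CO[c:9]1[cH:1][cH:3]o[cH:5]1.N#Cc1cccc([CH:8]=[O:7])c1>>CO[C:9]1=[CH:1][C@@H:3]2O[C@H:5]1[O:7][C@H:8]2c1cccc(C#N)c1`, a methoxy group sits on C9, next to C5, and the ring oxygen lies between C3 and C5. The aldehyde carbon C8 carries an aryl ring with a cyano group, and O7 is its oxygen. Two bonds form, C3-C8 and C5-O7; C8-O7 drops to a single bond, and C1-C9 rises to a double bond. The transition state of this path is exo, with a ring of six reacting atoms.

The step drawn here, read from left to right, is a hetero-Diels-Alder reaction of a diene with a heterodienophile.

The forecaster reasoned that the five-membered ring would surrender its stabilisation and that a strong carbon-oxygen pi bond would be consumed. Two sigma bonds, an acetal carbon at C5 and an enol ether at C9 should repay part of this, and the reaction should end downhill in electronic energy. The methoxy group and the cyano group should help the barrier through a polar match. The forecaster argued that the methoxy group would donate most strongly to C5 and that C5 would then suit the carbonyl carbon. The drawn bond from C5 to O7 would therefore be a mismatch. That mismatch and poor overlap at the carbonyl group should keep the barrier up.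

For the numbers, energies are given in electronic energy at ωB97M-V/def2-TZVP//B3LYP-D3(BJ)/def2-SVP in the gas phase and a barrier is counted from the separated molecules, unless something else is named. The calculation gives the step a 23.5 kcal/mol barrier at ωB97M-V/def2-TZVP//B3LYP-D3(BJ)/def2-SVP in the gas phase, in electronic energy, above the separated molecules. The blind forecast of 27.0 kcal/mol for the barrier in electronic energy above the separated molecules at ωB97M-V/def2-TZVP//B3LYP-D3(BJ)/def2-SVP in the gas phase turned out 3.5 kcal/mol too high.

What does the same saddle point cost in each kind of energy? With zero-point energy, the step shows a 24.8 kcal/mol barrier at ωB97M-V/def2-TZVP//B3LYP-D3(BJ)/def2-SVP in the gas phase, in electronic energy with zero-point energy, above the separated molecules. Next comes a 24.2 kcal/mol barrier at ωB97M-V/def2-TZVP//B3LYP-D3(BJ)/def2-SVP in the gas phase, in enthalpy, above the separated molecules.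

The free energy of activation is the free-energy difference between the saddle point and the starting molecules, the quantity that enters a rate expression. The harmonic treatment yields a 37.9 kcal/mol barrier at ωB97M-V/def2-TZVP//B3LYP-D3(BJ)/def2-SVP in the gas phase, in free energy (harmonic, 1 atm), above the separated molecules. The treatment of low modes yields a 39.1 kcal/mol barrier at ωB97M-V/def2-TZVP//B3LYP-D3(BJ)/def2-SVP in the gas phase, in free energy (low modes after Grimme, 1 atm), above the separated molecules. A change of standard state leaves a 36.0 kcal/mol barrier at ωB97M-V/def2-TZVP//B3LYP-D3(BJ)/def2-SVP in the gas phase, in free energy (harmonic, 1 M), above the separated molecules. Both changes at once leave a 37.2 kcal/mol barrier at ωB97M-V/def2-TZVP//B3LYP-D3(BJ)/def2-SVP in the gas phase, in free energy (low modes after Grimme, 1 M), above the separated molecules.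

The geometries can also be held while the method changes. Keeping the structures of the saddle point and of the minima on both sides as B3LYP-D3(BJ)/def2-SVP gave them, the barrier in electronic energy above the separated molecules in the gas phase is 22.6 kcal/mol at B3LYP-D3(BJ)/def2-SVP, 18.3 kcal/mol at PBE0-D3(BJ)/def2-SVP, 23.5 kcal/mol at ωB97X-D/def2-SVP and 23.5 kcal/mol at ωB97M-V/def2-TZVP. Set against B3LYP-D3(BJ)/def2-SVP, PBE0-D3(BJ)/def2-SVP//B3LYP-D3(BJ)/def2-SVP lowers the barrier, counted from the separated molecules, by 4.3 kcal/mol; both barriers are in electronic energy in the gas phase. Set against B3LYP-D3(BJ)/def2-SVP, ωB97X-D/def2-SVP//B3LYP-D3(BJ)/def2-SVP moves the barrier, counted from the separated molecules, by 0.9 kcal/mol: the two values count as about the same; both barriers are in electronic energy in the gas phase.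

The continuum media come last. At B3LYP-D3(BJ)/def2-SVP, in electronic energy, a conductor-like polarizable continuum model of acetonitrile in place of the gas phase moves the barrier, counted from the separated molecules, by 0.2 kcal/mol: the two values count as about the same. At B3LYP-D3(BJ)/def2-SVP, in electronic energy, the SMD (solvation model based on density) continuum model of acetonitrile in place of the gas phase moves the barrier, counted from the separated molecules, by 0.3 kcal/mol: the two values count as about the same. At B3LYP-D3(BJ)/def2-SVP, in electronic energy, a conductor-like polarizable continuum model of toluene in place of the gas phase moves the barrier, counted from the separated molecules, by 0.1 kcal/mol: the two values count as about the same. At B3LYP-D3(BJ)/def2-SVP, in electronic energy, the SMD (solvation model based on density) continuum model of toluene in place of the gas phase moves the barrier, counted from the separated molecules, by 0.1 kcal/mol: the two values count as about the same.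

The step leads to the bridged product. It has a -2.9 kcal/mol reaction energy at ωB97M-V/def2-TZVP//B3LYP-D3(BJ)/def2-SVP in the gas phase, in electronic energy, between the separate, relaxed molecules of the two sides. The blind forecast of -5.0 kcal/mol for the reaction energy in electronic energy between the separate, relaxed molecules of the two sides at ωB97M-V/def2-TZVP//B3LYP-D3(BJ)/def2-SVP in the gas phase turned out 2.1 kcal/mol too low. The path has a 7.7 kcal/mol reaction energy at ωB97M-V/def2-TZVP//B3LYP-D3(BJ)/def2-SVP in the gas phase, in electronic energy, between the minima at the two ends of the path. The geometry's own method gives a 15.2 kcal/mol reaction energy at B3LYP-D3(BJ)/def2-SVP in the gas phase, in electronic energy, between the minima at the two ends of the path.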